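Bonds to track in `O=C1CC[N+:6](=[CH2:1])[N-:7]1.C/[N:3]=[CH:9]/CC(F)(F)F>>C[N:3]1[CH2:1][N:6]2CCC(=O)[N:7]2[C@@H:9]1CC(F)(F)F`: C1-N3 and N7-C9 form. C1-N6 drops to a single bond, and N3-C9 drops to a single bond.

As drawn, from left to right, this step is a 1,3-dipolar cycloaddition of an azomethine imine to an imine. Partner A is `[CH2:1]=[N+:6]1CCC(=O)[N-:7]1`, which bears C1, N6 and N7, and partner B is `C/[N:3]=[CH:9]/CC(F)(F)F`, which bears N3 and C9.

Partner A is a five-membered ring with a carbonyl group. In it, C1 is a methylene end doubly bonded to N6, which carries the positive formal charge, and N7, joined to N6, carries the negative one and stands next to the carbonyl carbon. In partner B, N3 bears a methyl group, and C9 bears a hydrogen and a methylene that leads to the trifluoromethyl group.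

Open questions: how long are the new contacts at the saddle point, how far has each bond come, does the path stop anywhere, and how high is the climb?

The optimised exo structure has 1.96 Å for C1-N3 and 2.15 Å for N7-C9 at the transition state. For scale, the ring closes with C1-N3 at 1.45 Å at the product end of the path and N7-C9 at 1.46 Å.

A note on terms: by bond order is meant the Wiberg bond order in the IAO basis, by charge the IAO charge, at B3LYP-D3(BJ)/def2-SVP. Now the progress of the new bonds. C1-N3 stands at 46% of its change in bond order at the transition state, and N7-C9 stands at 37% of its change in bond order. The other two bonds in play show a C1-N6 bond order of 1.36 and an N3-C9 bond order of 1.48. This is a central transition state. Any stop along the path? Along the path the bonds change in one stage.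

Does either partner hand electrons to the other by this point? The calculation puts a net charge of 0.01 e on partner A at the transition state and a net charge of -0.01 e on partner B at the transition state. And the frontier orbitals? The gap from the HOMO of partner A to the LUMO of partner B at B3LYP-D3(BJ)/def2-SVP, 5.7 eV, and the gap from the HOMO of partner B to the LUMO of partner A at B3LYP-D3(BJ)/def2-SVP, 5.5 eV, are about the same.

Energies next. Unless something else is named, barriers are counted from the complex of the two partners and given in electronic energy, in the gas phase, at ωB97M-V/def2-TZVP//B3LYP-D3(BJ)/def2-SVP. The height of the step comes out as a barrier of 21.0 kcal/mol at ωB97M-V/def2-TZVP//B3LYP-D3(BJ)/def2-SVP in the gas phase, in electronic energy, above the complex of the two partners. What does it cost to bend each partner into shape? The electronic distortion energy of partner A at B3LYP-D3(BJ)/def2-SVP in the gas phase, 18.0 kcal/mol, is larger than that of partner B, 11.5 kcal/mol. Against that cost stands an electronic interaction energy of -21.5 kcal/mol between the two distorted partners at the transition state at B3LYP-D3(BJ)/def2-SVP in the gas phase. Where does the step end? Its balance is a reaction energy of -24.7 kcal/mol at ωB97M-V/def2-TZVP//B3LYP-D3(BJ)/def2-SVP in the gas phase, in electronic energy, between the minima at the two ends of the path.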